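Start from the drawn structures. The dipole is `COC(=O)[C:3](C)=[N+:1]=[N-:8]`: C3 carries a methyl group and a methyl ester group and is joined to N1, which is joined to the terminal N8. The partner is plain ethylene, `[CH2:5]=[CH2:2]`, with two methylene ends, C5 and C2. In the product `COC(=O)[C@@:3]1(C)[CH2:5][CH2:2][N:8]=[N:1]1` the bonds C3-C5 and N8-C2 are new bonds, so a five-membered ring closes. C3-N1 drops to a single bond, and C5-C2 drops to a single bond as well. At the transition state the reacting atoms form a ring of five atoms, and the ester carbonyl group is s-trans to the reacting C3-N1 double bond.

Now what one would expect with no numbers at hand. The forecaster reasoned that the ester group would spread out the negative charge of the dipole and stabilise the starting material. It reasoned that ethylene is an unactivated partner, so that this stabilisation should push the barrier up. The methyl group on C3 was expected to get in the way of the incoming carbon and add to the barrier. For the reaction energy, the forecaster argued that trading two pi bonds for two sigma bonds should pay well. It thought that losing the ester's stabilisation of the dipole and building a ring with a quaternary carbon would take back part of that gain.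

Convention for everything below: energies are given in electronic energy at ωB97M-V/def2-TZVP//B3LYP-D3(BJ)/def2-SVP in the gas phase, unless something else is named, and a barrier is counted from the separated molecules. For the saddle point the calculation gives a barrier of 16.5 kcal/mol in electronic energy above the separated molecules at ωB97M-V/def2-TZVP//B3LYP-D3(BJ)/def2-SVP in the gas phase. On the height of the climb, the blind forecast of 19.0 kcal/mol for the barrier in electronic energy above the separated molecules at ωB97M-V/def2-TZVP//B3LYP-D3(BJ)/def2-SVP in the gas phase came out 2.5 kcal/mol too high. The blind forecast of -28.0 kcal/mol for the reaction energy in electronic energy between the separate, relaxed molecules of the two sides at ωB97M-V/def2-TZVP//B3LYP-D3(BJ)/def2-SVP in the gas phase came out 7.0 kcal/mol too high.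

Next, the same saddle point in other kinds of energy. With vibrations included, going from electronic energy to electronic energy with zero-point energy at B3LYP-D3(BJ)/def2-SVP in the gas phase raises the barrier, counted from the separated molecules, by 1.8 kcal/mol. One step on, going from electronic energy to enthalpy at B3LYP-D3(BJ)/def2-SVP in the gas phase moves the barrier, counted from the separated molecules, by 0.7 kcal/mol, which counts as about the same. The next kind yields a barrier of 30.0 kcal/mol in free energy (harmonic, 1 atm) above the separated molecules at ωB97M-V/def2-TZVP//B3LYP-D3(BJ)/def2-SVP in the gas phase.

Note to self on the Grimme treatment: each vibration's entropy is placed between that of a harmonic oscillator and that of a free rotor, closer to the rotor the softer the vibration is, while zero-point energy and enthalpy stay harmonic. Treated that way, the step has a barrier of 30.0 kcal/mol in free energy (low modes after Grimme, 1 atm) above the separated molecules at ωB97M-V/def2-TZVP//B3LYP-D3(BJ)/def2-SVP in the gas phase. Changing the standard state leaves a barrier of 28.1 kcal/mol in free energy (low modes after Grimme, 1 M) above the separated molecules at ωB97M-V/def2-TZVP//B3LYP-D3(BJ)/def2-SVP in the gas phase.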